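In the reactant `CO[B:6](OC)[CH2:5][C:9](CC#N)=[O:3]`, two methoxy groups sit on boron B6 and a cyanomethyl group sits on the carbonyl carbon C9; the product is `CO[B:6](OC)[O:3][C:9](CC#N)=[CH2:5]`. The step drawn here, read from left to right, is a 1,3-shift of boron from carbon to oxygen in an alpha-boryl ketone. The reactant is a ketone: C9 holds O3 by a double bond, and its two carbon neighbours are the cyanomethyl carbon and the methylene carbon C5. C5 bears two hydrogens and links C9 to B6, whose other two neighbours are the methoxy oxygens. O3 is bonded to C9 alone, and B6 and O3 stand at the two ends of the chain B6, C5, C9, O3. The product is an enol borate, in which B6 has three oxygen neighbours and no carbon neighbour. O3 bridges B6 and C9, and C5 is a terminal methylene group on C9. On the product side, B6-O3 is the new bond, and B6-C5 is gone. C5-C9 rises to a double bond, and C9-O3 drops to a single bond. Reaction energies are differences between the reactant and the product, each at its lowest located minimum; the energies are electronic, in the gas phase; the geometries come from B3LYP-D3(BJ)/def2-SVP and stay the same at both levels. At M06-2X/def2-TZVP this step's reaction energy is -15.5 kcal/mol; at ωB97M-V/def2-TZVP it is -12.0 kcal/mol: the reaction energy shifts by +3.5 kcal/mol. Among the 68 steps counted for this class, the median shift is +2.8 kcal/mol, with eight of ten between +2.5 kcal/mol and +3.6 kcal/mol; this step, one of those counted, lies inside that span. For a further step in this class, the class's rule gives its reaction energy at ωB97M-V/def2-TZVP as the one at M06-2X/def2-TZVP plus 2.8 kcal/mol, allowing 0.8 kcal/mol, that span's farthest reach from its median; such a margin covers the move from one level to the other and says nothing of the error left at the second. For this step the rule yields -15.5 kcal/mol plus 2.8 kcal/mol, that is -12.7 kcal/mol; the calculation at ωB97M-V/def2-TZVP has -12.0 kcal/mol, a gap of 0.7 kcal/mol, inside the margin.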